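A student asks: when this ylide meets this alkene, which ends can join, and how high is the barrier each way?

Let us take it slowly and begin with what the drawings show. In `C[C:8]#[N+:2][CH2-:6]` a methyl group sits on C8, N2 stands in the middle, and C6 at the far end carries only hydrogens. In `CCC[C:4](C)=[CH2:3]` the double bond joins C3, a bare methylene end, to C4, which bears a methyl group and a propyl group. Each partner therefore has one substituted carbon and one unsubstituted carbon at its reacting ends.

These ends can pair in two ways. Pairing C8 with C3 and C6 with C4 gives the substituted carbon at unsubstituted carbon path, `C[C:8]#[N+:2][CH2-:6].CCC[C:4](C)=[CH2:3]>>CCC[C@@:4]1(C)[CH2:6][N:2]=[C:8](C)[CH2:3]1`. Here C8-C3 forms and C6-C4 forms. Pairing C8 with C4 and C6 with C3 gives the substituted carbon at substituted carbon path, `C[C:8]#[N+:2][CH2-:6].CCC[C:4](C)=[CH2:3]>>CCC[C@@:4]1(C)[C:8](C)=[N:2][CH2:6][CH2:3]1`. Here C8-C4 forms and C6-C3 forms. Either product is a five-membered ring. In both products N2 is joined to C8 by a double bond and to C6 by a single bond, and the C3-C4 double bond has become a single bond. C8 and C4 are ring neighbours in one product, and in the other C3 links them.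

Before any number, consider what one might guess from these drawings. The forecaster reasoned that joining C8 to C4 would put the two substituted carbons into one forming bond. It reasoned that the methyl group on C8 would then approach the alkyl groups on C4 along the path. The other pairing should spread the substituents over both forming bonds. The forecaster pictured C8 as the nucleophilic end of the ylide. It thought that this end would prefer the accessible methylene C3. It argued that the alkyl groups on C4 would direct nucleophilic attack to C3 as well. The forecaster expected that the substituted carbon at unsubstituted carbon path would have the lower barrier.

The setting, unless another is named: electronic energy, ωB97M-V/def2-TZVP//B3LYP-D3(BJ)/def2-SVP, the gas phase, with a barrier measured from the separated molecules. The blind forecast that the substituted carbon at unsubstituted carbon path would have the lower barrier does not hold: the barrier in electronic energy above the separated molecules at ωB97M-V/def2-TZVP//B3LYP-D3(BJ)/def2-SVP in the gas phase on the substituted carbon at unsubstituted carbon path, 9.7 kcal/mol, and that on the substituted carbon at substituted carbon path, 8.8 kcal/mol, are about the same.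

Now we follow each path to its saddle point, and one definition comes first: by bond order is meant the Wiberg bond order in the IAO basis, by charge the IAO charge, at B3LYP-D3(BJ)/def2-SVP. The optimised structure of the path that joins C8 to C3 has 2.41 Å for C8-C3 and 2.52 Å for C6-C4 at the transition state of the substituted carbon at unsubstituted carbon path. As for the progress of each new bond, C8-C3 and C6-C4 are about equally far along at the transition state of the substituted carbon at unsubstituted carbon path. Its rival shows 2.42 Å for C8-C4 and 2.50 Å for C6-C3 at the transition state of the substituted carbon at substituted carbon path. The same question has a parallel answer here: C6-C3 and C8-C4 are about equally far along at the transition state of the substituted carbon at substituted carbon path. Turning to the position of these saddle points along the way from reactants to ring, the transition state is early in both paths.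

Both paths start from the same pair of separated molecules. Set side by side, the barrier in electronic energy above the separated molecules at ωB97M-V/def2-TZVP//B3LYP-D3(BJ)/def2-SVP in the gas phase of the substituted carbon at substituted carbon path and that of the substituted carbon at unsubstituted carbon path lie 0.9 kcal/mol apart, which counts as about the same. The substituted carbon at substituted carbon path and the substituted carbon at unsubstituted carbon path lie too close to name a winner.

What, then, can we say of the two saddle points themselves? At the ylide end, the two paths are about the same in the charge on C8 and the charge on C6, all at the transition state. The alkene carbons carry a charge of -0.31 e on C3 at the transition state of the substituted carbon at unsubstituted carbon path and a charge of -0.01 e on C4. On the rival path the calculation has a charge of -0.34 e on C3 at the transition state of the substituted carbon at substituted carbon path and a charge of 0.02 e on C4.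

Now look at the whole change from the two partners to the ring: the reaction energy in electronic energy between the separate, relaxed molecules of the two sides at ωB97M-V/def2-TZVP//B3LYP-D3(BJ)/def2-SVP in the gas phase on the substituted carbon at unsubstituted carbon path, -77.1 kcal/mol, and that on the substituted carbon at substituted carbon path, -76.8 kcal/mol, are about the same. A second pair of barriers completes the comparison: the barrier in electronic energy above the separated molecules at B3LYP-D3(BJ)/def2-SVP in the gas phase on the substituted carbon at unsubstituted carbon path, 6.8 kcal/mol, and that on the substituted carbon at substituted carbon path, 6.0 kcal/mol, are about the same.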